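`C/[CH:2]=[CH:7]/[CH:1]=[CH:4]/C#N.N#C[CH:9]=[CH2:8]>>C[C@H:2]1[CH:7]=[CH:1][C@@H:4](C#N)[CH2:8][C@@H:9]1C#N`

`C/[CH:2]=[CH:7]/[CH:1]=[CH:4]/Cl.N#C[CH:9]=[CH2:8]>>C[C@@H:2]1[CH:7]=[CH:1][C@H:4](Cl)[CH2:8][C@H:9]1C#N`

Read from left to right, both reactions drawn here are of one class: each is a Diels-Alder reaction.

One group separates the two drawings: C4 of the diene bears a cyano group in the cyano member and a chlorine atom in the chloro member. The diene in each case is an open chain of four carbons, C2, C7, C1 and C4, with double bonds C2-C7 and C1-C4 and with a methyl group on C2. The dienophile is acrylonitrile in both members, with a methylene end at C8 and its own cyano group on C9. The same changes take place in both reactions. Two new carbon-carbon bonds form, C2-C9 and C4-C8, and no bond breaks outright. C2-C7, C1-C4 and C9-C8 each drop to a single bond, and C7-C1 rises to a double bond. The varied group stands directly on C4, an atom that gains a bond to C8. Each product is a six-membered carbocycle of C2, C7, C1, C4, C8 and C9, with one ring double bond, C7-C1. Its substituents are the methyl group on C2, the cyano group on C9 and the varied group on C4.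

For either member a barrier is the height above the separated molecules; both media use one set of geometries, optimised in the gas phase; gaps of 1.0 kcal/mol or less are left uncalled; electronic energy and the level B3LYP-D3(BJ)/def2-SVP apply to every barrier here.

In the gas phase the barrier is 13.9 kcal/mol for the cyano member and 11.7 kcal/mol for the chloro member; between the two lies a gap of 2.2 kcal/mol, the chloro member being the lower.

In a conductor-like polarizable continuum model of acetonitrile, the cyano member has a barrier of 14.4 kcal/mol and the chloro member one of 12.0 kcal/mol: the chloro member has the lower barrier, by 2.4 kcal/mol.

The change from the gas phase to the conductor-like model of acetonitrile moves the cyano member's barrier by +0.5 kcal/mol and the chloro member's by +0.3 kcal/mol; the chloro member's barrier less the cyano member's makes a gap of -2.2 kcal/mol before the change and of -2.4 kcal/mol after, a move of 0.2 kcal/mol.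

Among 3,459 counted pairs that 3,704 reactions of the class form, the median size of a barrier's move is 0.8 kcal/mol, that of a gap's move 0.4 kcal/mol; 1.0 kcal/mol or less is the move of eight gaps in ten; of the 2,014 pairs whose gap is called in the gas phase, the order in the conductor-like model of acetonitrile is the same in 1,714, the reverse in 3 and too close to call in 297; this pair is among those counted.

Where a further pair of the class comes in, the estimate of the gap in the conductor-like model of acetonitrile is the gap in the gas phase, to within 1.0 kcal/mol in eight cases of ten; the barriers themselves move at least twice as far: 0.8 kcal/mol in the median against 0.4 kcal/mol; the 1.0 kcal/mol comes from the spread of the gaps' moves and says nothing of the error of the continuum model.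

For this pair the gap's move is 0.2 kcal/mol: within the 1.0 kcal/mol that covers eight cases of ten; the pair's order holds: the chloro member has the lower barrier in the gas phase and in the conductor-like model of acetonitrile.

How often such an estimate holds was counted on some computed cases of the class; for further cases it may hold less often.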